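The reactant `FC(F)(F)[C:7]([CH2:5][CH2:2][CH:9]=[CH2:6])=[CH2:1]` is an open chain with a terminal double bond at each end. C7 carries the trifluoromethyl group, the methylene end C1 through a double bond, and the methylene carbon C5. C5 is joined to a second methylene carbon, C2, which is bonded to C9, and C9 is doubly bonded to the terminal carbon C6. The two alkene termini, C1 and C6, are thus separated by the four atoms C7, C5, C2 and C9. In the product `FC(F)(F)[C:7](=[CH2:5])[CH2:1][CH2:6][CH:9]=[CH2:2]` these termini are joined. C6-C1 forms and C2-C5 breaks. C7-C1 drops to a single bond and C5-C7 rises to a double bond. C6-C9 drops to a single bond and C9-C2 rises to a double bond. The trifluoromethyl group stays on C7 throughout, and without the labels the product is written `C=CCCC(=C)C(F)(F)F`, the same string as the reactant. At the saddle point the six reacting atoms form a ring, and the optimised structure has it as a boat.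

The geometries of the saddle point and of the minima on both sides were optimised at B3LYP-D3(BJ)/def2-SVP; every other level is a single point on these structures. How high is the barrier of this step at the geometry's own level? What does each of the other levels give for it? Is any energy left between two sides that are written alike?

For the energies, the level is B3LYP-D3(BJ)/def2-SVP in the gas phase and the energies are given in electronic energy, unless something else is named; a barrier is counted from the reactant at its lowest located minimum. With the geometries held fixed in this way, keeping the structures of the saddle point and of the minima on both sides as B3LYP-D3(BJ)/def2-SVP gave them, the barrier in electronic energy above the reactant at its lowest located minimum in the gas phase is 37.7 kcal/mol at B3LYP-D3(BJ)/def2-SVP, 37.4 kcal/mol at B3LYP-D3(BJ)/6-31G(d), 37.4 kcal/mol at B3LYP-D3(BJ)/def2-TZVP, 42.6 kcal/mol at M06-2X/def2-SVP and 44.5 kcal/mol at ωB97X-D/def2-TZVP.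

The reaction energies come next, in the same order of levels. The geometry's own level yields a 0.0 kcal/mol reaction energy in electronic energy between the separate, relaxed molecules of the two sides at B3LYP-D3(BJ)/def2-SVP in the gas phase. The first single point has a 0.0 kcal/mol reaction energy in electronic energy between the separate, relaxed molecules of the two sides at B3LYP-D3(BJ)/6-31G(d)//B3LYP-D3(BJ)/def2-SVP in the gas phase, and the second has a 0.0 kcal/mol reaction energy in electronic energy between the separate, relaxed molecules of the two sides at B3LYP-D3(BJ)/def2-TZVP//B3LYP-D3(BJ)/def2-SVP in the gas phase. Then come a 0.0 kcal/mol reaction energy in electronic energy between the separate, relaxed molecules of the two sides at M06-2X/def2-SVP//B3LYP-D3(BJ)/def2-SVP in the gas phase and a 0.0 kcal/mol reaction energy in electronic energy between the separate, relaxed molecules of the two sides at ωB97X-D/def2-TZVP//B3LYP-D3(BJ)/def2-SVP in the gas phase.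

What remains is the shift of each barrier against the geometry's own level. In electronic energy in the gas phase, the change from B3LYP-D3(BJ)/def2-SVP to B3LYP-D3(BJ)/6-31G(d)//B3LYP-D3(BJ)/def2-SVP moves the barrier, counted from the reactant at its lowest located minimum, by 0.4 kcal/mol, which counts as about the same. In electronic energy in the gas phase, the change from B3LYP-D3(BJ)/def2-SVP to B3LYP-D3(BJ)/def2-TZVP//B3LYP-D3(BJ)/def2-SVP moves the barrier, counted from the reactant at its lowest located minimum, by 0.4 kcal/mol, which counts as about the same. In electronic energy in the gas phase, the change from B3LYP-D3(BJ)/def2-SVP to M06-2X/def2-SVP//B3LYP-D3(BJ)/def2-SVP raises the barrier, counted from the reactant at its lowest located minimum, by 4.8 kcal/mol. In electronic energy in the gas phase, the change from B3LYP-D3(BJ)/def2-SVP to ωB97X-D/def2-TZVP//B3LYP-D3(BJ)/def2-SVP raises the barrier, counted from the reactant at its lowest located minimum, by 6.8 kcal/mol.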